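Which bonds change in this step, what sits at its reacting atoms, and what margin belongs on a further step of its class? On the left, `C/[N:2]=[CH:9]/[CH:6]=[C:1](/c1c(F)c(F)c(F)c(F)c1F)[O:5][C:8](C)=O`, an acetyl group sits on O5, O5 is bonded to C1, and C1 also bears a pentafluorophenyl ring; at the other end of the chain, N2 carries a methyl group and is double-bonded to C9. On the right, `C[N:2](/[CH:9]=[CH:6]\[C:1](c1c(F)c(F)c(F)c(F)c1F)=[O:5])[C:8](C)=O`, the acetyl group stands on N2, beside the methyl group and C9, and O5 is the carbonyl oxygen of a ketone at C1.

The step drawn here, read from left to right, is a 1,5-shift of an acyl group from oxygen to nitrogen.

The reactant is an open chain of five atoms, O5, C1, C6, C9 and N2, with an enol ester at one end and an imine at the other. The product is an amide at N2 and an aryl ketone at C1, and these two groups are joined through C9 and C6. On the product side the new bond is N2-C8, and O5-C8 is lost. C8 is the carbonyl carbon of the acetyl group, with a methyl group and a doubly bonded oxygen. Along the chain, C1-O5 rises to a double bond and C9-C6 rises to a double bond, while C6-C1 drops to a single bond and N2-C9 drops to a single bond. C6 and C9 each carry one hydrogen. In the product, N2 is bonded to three carbons: the methyl carbon, C8 and C9. O5 has C1 as its one partner there. The ring on C1 carries fluorine at all five of its remaining positions.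

All energies are electronic energies in the gas phase; a reaction energy is the difference between the reactant and the product, each at its lowest located minimum; both levels are run on one set of geometries, from B3LYP-D3(BJ)/def2-SVP. From B3LYP-D3(BJ)/def2-SVP to ωB97M-V/def2-TZVP this step's reaction energy goes from -9.9 kcal/mol to -7.6 kcal/mol; that is a shift of +2.3 kcal/mol. In this class, with 156 steps counted, the median shift is +2.6 kcal/mol, with eight of ten between +0.7 kcal/mol and +3.4 kcal/mol; this step is among those counted and lies inside that span. For a further step in this class, the class's rule gives that step's reaction energy at ωB97M-V/def2-TZVP as the one at B3LYP-D3(BJ)/def2-SVP plus 2.6 kcal/mol, usually to within 1.9 kcal/mol (how far that span reaches from its median); that margin is on the change of level alone. On this step: -9.9 kcal/mol plus 2.6 kcal/mol gives -7.3 kcal/mol, where ωB97M-V/def2-TZVP gives -7.6 kcal/mol, a gap of 0.3 kcal/mol, inside the margin.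

How often such an estimate holds was counted on some computed cases of the class; for further cases it may hold less often.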